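The structures of `COC(OC)[C:9](=[C:8]=[O:10])[C:2](C)=[O:3].C[C:7]#[CH:6]>>COC(OC)[c:9]1[c:8](=[O:10])[cH:6][c:7](C)[o:3][c:2]1C` show which groups sit at the reacting atoms. In the alpha-oxoketene, C9 is the substituted carbon of the ketene unit and bears a dimethoxymethyl group. Its neighbour C8 is the central ketene carbon, double-bonded to both C9 and O10, and it bears no further group. C9 also bears an acetyl group, whose carbonyl carbon C2 carries a methyl group and is double-bonded to O3. The alkyne is propyne: C7 is the internal alkyne carbon and bears a methyl group, while C6 is the terminal alkyne carbon and bears a hydrogen. The step drawn here, read from left to right, is a [4+2] cycloaddition of an alpha-oxoketene with an alkyne to a 4H-pyran-4-one. The four-atom unit of the alpha-oxoketene runs O3, C2, C9, C8, with O3 and C8 at its two ends, and the two-atom unit is C7 and C6. Two bonds form: O3-C7 joins the acetyl oxygen to the methyl-bearing alkyne carbon, and C8-C6 joins the central ketene carbon to the terminal alkyne carbon. Within the four-atom unit, O3-C2 drops to a single bond, C9-C8 drops to a single bond, and C2-C9 rises to a double bond. In the alkyne, C7-C6 drops from a triple to a double bond. The new ring of the product has six members. It holds O3 as the ring oxygen and C8 as a ring carbonyl carbon bearing O10, and the methyl groups on C2 and C7, the dimethoxymethyl group on C9 and the hydrogen on C6 stay in place. The geometries come from B3LYP-D3(BJ)/def2-SVP; the barriers, electronic energies in the gas phase, count from the separated molecules. This step's barrier is 19.9 kcal/mol at B3LYP/def2-SVP and 13.7 kcal/mol at B3LYP-D3(BJ)/def2-SVP: it moves by -6.2 kcal/mol. Among the 127 steps of its class computed alike the median move is -6.0 kcal/mol; between -6.9 kcal/mol and -5.2 kcal/mol lie eight of ten: this step lies inside that span. What to allow for on a next step of this class computed alike: 0.9 kcal/mol around the barrier at B3LYP/def2-SVP with the class's median added, as in eight of ten or more of these steps. For this step too the sum came within the allowance: 13.9 kcal/mol, 0.2 kcal/mol from its barrier at B3LYP-D3(BJ)/def2-SVP; taken as it is, the barrier at B3LYP/def2-SVP misses that at B3LYP-D3(BJ)/def2-SVP by 6.2 kcal/mol; this step is one of the 127 steps counted. This step's barrier is better taken from ωB97M-V/def2-TZVP, which on the same geometries gives 20.8 kcal/mol.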